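`C[SiH2:8][CH2:2]/[CH:5]=[CH:4]/c1ccc(F)cc1>>C[SiH2:8][C@H:4](c1ccc(F)cc1)[CH:5]=[CH2:2]`

`CCC(=O)/[CH:4]=[CH:5]/[CH2:2][SiH2:8]C>>CCC(=O)[C@H:4]([CH:5]=[CH2:2])[SiH2:8]C`

The two reactions drawn here belong to one class: read from left to right, each is a 1,3-silyl shift of an allylsilane.

Both reactions share one reacting frame: the silicon atom Si8 carries a methyl group and two hydrogens and is bonded to the methylene carbon C2, which is bonded to C5 of the double bond between C5 and C4. Each of C5 and C4 bears one hydrogen. In the 4-fluorophenyl member, C4 also bears a benzene ring with fluorine para to C4. In the propanoyl member, C4 bears instead a propanoyl group, attached through its carbonyl carbon, which carries an ethyl group. That substituent is the one group that differs between the two reactions, and it stands directly on C4, a reacting atom that gains a bond to silicon. In both reactions, Si8-C2 breaks and Si8-C4 forms in the same step, while C5-C4 drops to a single bond and C2-C5 rises to a double bond. Each product is a methylsilane in which Si8 is bonded to the stereocentre C4. Besides Si8, that carbon holds one hydrogen, the member's own substituent and a vinyl group made up of C5 and the terminal methylene carbon C2.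

Gaps of 1.0 kcal/mol or less are left uncalled; the level and the medium stay the same throughout: B3LYP-D3(BJ)/def2-SVP, in the gas phase; the two barriers have the same kind of zero: the reactant at its lowest located minimum; both kinds of energy are computed on one set of geometries, optimised at B3LYP-D3(BJ)/def2-SVP, with the harmonic frequencies from there; to get the zero-point-corrected energy, the harmonic vibrations' zero-point energy is added to the electronic energy.

In electronic energy, the 4-fluorophenyl member has a barrier of 47.9 kcal/mol and the propanoyl member one of 42.3 kcal/mol: the propanoyl member has the lower barrier, by 5.6 kcal/mol.

For the 4-fluorophenyl member the barrier in the zero-point-corrected energy is 46.7 kcal/mol, for the propanoyl member it is 41.5 kcal/mol: the two lie 5.2 kcal/mol apart, and the propanoyl member has the lower barrier.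

With the change of the kind of energy the 4-fluorophenyl member's barrier moves by -1.2 kcal/mol and the propanoyl member's by -0.8 kcal/mol; the propanoyl member's barrier less the 4-fluorophenyl member's makes a gap of -5.6 kcal/mol before the change and of -5.2 kcal/mol after, a move of 0.4 kcal/mol.

Over 257 counted pairs, made of 198 reactions of this class, 1.0 kcal/mol is the median size of a barrier's move and 0.1 kcal/mol that of a gap's; eight of ten gaps move by 0.2 kcal/mol or less; the order that is called in electronic energy, in 166 pairs, stands in the zero-point-corrected energy in 160, is turned round in none and is too close to call in 6; this pair is among those counted.

When a further pair of the class is taken up, the gap in electronic energy stands for the gap in the zero-point-corrected energy, give or take 0.2 kcal/mol in eight cases of ten; the barriers themselves move at least twice as far: 1.0 kcal/mol in the median against 0.1 kcal/mol; these numbers are on the change of the kind of energy alone, not on how true the harmonic treatment is.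

This pair's gap moves by 0.4 kcal/mol, beyond the allowance of 0.2 kcal/mol; the order of the two holds, with the propanoyl member the lower in electronic energy as in the zero-point-corrected energy.

How often such an estimate holds was counted on some computed cases of the class; for further cases it may hold less often.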